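`Br[c:5]1[cH:2][cH:4]o[cH:3]1.C[C:6](c1ncco1)=[S:1]`

We begin at the whiteboard with a ring of six atoms, C3, C5, C2, C4, S1 and C6, and we read it off the bromo member: `Br[c:5]1[cH:2][cH:4]o[cH:3]1.C[C:6](c1ncco1)=[S:1]>>C[C@@:6]1(c2ncco2)[C@@H:3]2O[C@@H:4]([CH:2]=[C:5]2Br)[S:1]1`. Two bonds form, C3-C6 and C4-S1, and these close the ring. The atoms C3 and C4 both stand beside the oxygen of the five-membered ring in `Brc1ccoc1`, and C6 and S1 are the two ends of the carbon-sulfur double bond in `CC(=S)c1ncco1`.

Now we make one change. The bromine on C5 gives way to a cyano group, and the first reactant becomes `N#C[c:5]1[cH:2][cH:4]o[cH:3]1`; everything else stays as drawn. C5 takes on neither of the new bonds, yet it stands directly next to C3, an atom that does, and two bonds away from C4.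

What do we want to know? How high is each barrier? What happens at C3-C6, the new bond beside the group, and then at C4-S1? Where does each reaction end?

Let us fix our terms before any number: unless something else is named, barriers are counted from the separated molecules and given in electronic energy, in the gas phase, at ωB97M-V/def2-TZVP//B3LYP-D3(BJ)/def2-SVP. With that agreed, we take the barrier question: from the bromo member to the cyano member the barrier in electronic energy above the separated molecules at ωB97M-V/def2-TZVP//B3LYP-D3(BJ)/def2-SVP in the gas phase goes up by 1.7 kcal/mol, from 10.3 kcal/mol to 12.0 kcal/mol.

We now draw the two transition states side by side, and the charges are IAO charges and the bond orders are of Wiberg's kind, in the IAO basis, at B3LYP-D3(BJ)/def2-SVP. The bond to ask about is C3-C6, beside the group, and its counterpart in the ring is C4-S1. How far has each come in the bromo member? At the transition state of the bromo member, C4-S1 and C3-C6 are about equally far along. And in the cyano member? At the transition state of the cyano member, C4-S1 and C3-C6 are about equally far along.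

Where on the path do these saddle points stand? The transition state is central in both members. What of the charges on the carbons of the new bonds, and the evenness of the change? The two members are about the same in the mean share of their change in bond order that the two forming bonds have made, the charge on C3, the charge on C4, the charge on C6 and the synchronicity, all at the transition state. That leaves the sulfur, and here we set S1 with a charge of -0.07 e at the transition state of the bromo member beside S1 with a charge of -0.05 e at the transition state of the cyano member.

Now the end of each reaction, where the new ring stands complete: the reaction energy in electronic energy between the separate, relaxed molecules of the two sides at ωB97M-V/def2-TZVP//B3LYP-D3(BJ)/def2-SVP in the gas phase for the cyano member, -11.3 kcal/mol, is higher than that for the bromo member, -13.0 kcal/mol. We close on the two barriers once more: the barrier in electronic energy above the separated molecules at B3LYP-D3(BJ)/def2-SVP in the gas phase for the bromo member, 8.1 kcal/mol, is lower than that for the cyano member, 9.6 kcal/mol. The members are compared by their exo transition states, and the endo ones are left out.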